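Which groups sit on the reacting atoms in `N#[C:4][CH:6](C[C:8](O)=[O:5])[OH:2]>>N#[C:4][C:8](O)(C[CH:6]=[O:2])[OH:5]`? In the reactant, C6 carries one hydrogen, a hydroxyl group with the bond O2-H2, and a cyano group whose carbon is C4. C8 is the carbon of a carboxylic acid group, with O5 as its carbonyl oxygen and a hydroxyl group as its other oxygen. A single methylene carbon joins C6 to C8.

What kind of step is this? The steps of one class all share one pattern of changing bonds between the same elements; in this step a carbon-carbon bond forms, a hydrogen-oxygen bond forms, a carbon-carbon bond breaks, a hydrogen-oxygen bond breaks, a carbon-oxygen single bond becomes a double bond and a carbon-oxygen double bond becomes a single bond; the members are steps that start from one molecule, taken from two public data sets and computed anew. Of a structure only the changing bonds, and which of them have an atom in common, decide on membership; 10 non-hydrogen atoms is the largest member's size.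

What becomes of the cyano group? C6-C4 breaks and C8-C4 forms, so the cyano carbon C4 loses its bond to C6 and is bonded to C8 in the product.

What becomes of the hydrogen H2? O2-H2 breaks and O5-H2 forms, so the former H2 is bonded to O5 in the product.

And the two carbon-oxygen bonds? C6-O2 rises to a double bond, and C8-O5 drops to a single bond.

Which ring belongs to the saddle point? There the reacting atoms form a ring of six atoms, in the order C4, C6, O2, H2, O5, C8, and the methylene carbon stands outside that ring.

What is new in the product `N#[C:4][C:8](O)([OH:5])C[CH:6]=[O:2]`? C6 is now the carbon of an aldehyde group, and C8 bears the cyano group, two hydroxyl groups and the methylene carbon.

One level throughout, B3LYP-D3(BJ)/def2-SVP, geometries and harmonic frequencies included; 298.15 K, an ideal gas at 1 atm; in this class one molecule passes through the saddle point; each barrier is taken from the minimum at the reactant end of the path. To the electronic barrier are added the changes in zero-point energy and thermal enthalpy and the entropy term, which is minus the temperature times the change in entropy. In electronic energy the barrier is 58.8 kcal/mol, in free energy 56.1 kcal/mol: this step's correction comes to -2.7 kcal/mol. 162 steps counted for the class: a median correction of -2.6 kcal/mol, four in five between -4.0 kcal/mol and -1.5 kcal/mol; this step's correction lies inside that range. To estimate a further step of this class, take 2.6 kcal/mol off its electronic barrier and expect to be within 1.4 kcal/mol, as for at least four in five counted steps. Applied here the rule yields 56.2 kcal/mol, the calculation 56.1 kcal/mol; that leaves 0.1 kcal/mol, which is inside the margin.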